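Let us stand at the reactant end of the path, where every bond is still as we draw it. On the left of the board is `C[C:8](C#N)=[N+:3]=[N-:5]`. C8 carries a methyl group and a cyano group, and it is joined to N3, which is joined in turn to the terminal N5. As drawn, N3 bears the formal positive charge and N5 the formal negative one. On the right is `N#C[C:7]#[CH:2]`, an alkyne with a cyano group on C7 and a hydrogen on C2.

Now the product, `C[C@:8]1(C#N)[N:3]=[N:5][CH:2]=[C:7]1C#N`. We read off a ring made of C8, N3, N5, C2 and C7. Two bonds form to make it. C8-C7 is a new bond between the substituted carbon of the first partner and the cyano-bearing carbon of the alkyne. N5-C2 is a new bond between the terminal nitrogen and the carbon that holds the hydrogen. Inside the partners, C8-N3 drops to a single bond, and the triple bond C7-C2 goes down to a double bond. In the product C8 holds four different neighbours: the methyl group, the cyano group, N3 and C7.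

We write our questions in the corner of the board. How many stages does the path have? Where along it does the transition state lie? How long are the two new bonds there, and how high is the energy? And where do the atoms stand at the product end?

Two conventions, then we walk. For the bonds, by bond order is meant the Wiberg bond order in the IAO basis, by charge the IAO charge. For the energies, what follows is electronic energy at B3LYP-D3(BJ)/def2-SVP in the gas phase wherever nothing else is named, with each barrier counted from the complex of the two partners.

On the number of stages, the calculation finds that the path has a single stage. The reacting atoms form a ring of five atoms at the transition state, the same five that we counted in the product.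

We go on to the top of the profile and look at the two gaps, from C8 to C7 and from N5 to C2. There, at 36% of the stretch of the path in which the bonds change the electronic energy at B3LYP-D3(BJ)/def2-SVP in the gas phase is 16.9 kcal/mol above the complex of the two partners, with C8-C7 at 2.32 Å (bond order 0.25), N5-C2 at 2.14 Å (0.33). This is the saddle point itself: the transition state lies at 36% of the stretch of the path in which the bonds change, and judged by how far the bond changes have come, the transition state is early. The climb comes out as a 16.9 kcal/mol barrier in electronic energy above the complex of the two partners at B3LYP-D3(BJ)/def2-SVP in the gas phase. A single-point energy on the same geometry gives an 18.2 kcal/mol barrier in electronic energy above the complex of the two partners at ωB97M-V/def2-TZVP//B3LYP-D3(BJ)/def2-SVP in the gas phase.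

How do the two new bonds move along the path beyond the top? For the carbon-carbon bond, C8-C7 reaches half of its change at 54% of the stretch of the path in which the bonds change. For the nitrogen-carbon bond, N5-C2 reaches half of its change at 52% of that stretch.

What remains is the product end. We keep our eyes on the same two distances and on the energy relative to our zero. In the computed path, at 98% of the stretch of the path in which the bonds change the electronic energy at B3LYP-D3(BJ)/def2-SVP in the gas phase is 32.4 kcal/mol below the complex of the two partners, with C8-C7 at 1.61 Å (bond order 0.90), N5-C2 at 1.51 Å (1.03).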